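`[CH2:4]=[N+:9]=[N-:6].C[Si](C)(C)[C:7]#[CH:3]>>C[Si](C)(C)[C:7]1=[CH:3][N:6]=[N:9][CH2:4]1`

`[CH2:4]=[N+:9]=[N-:6].CC(C)[C:7]#[CH:3]>>CC(C)[C:7]1=[CH:3][N:6]=[N:9][CH2:4]1`

The two reactions shown share their class: either one, taken from left to right as drawn, is a 1,3-dipolar cycloaddition of a diazo compound to an alkyne.

Both the trimethylsilyl member and the isopropyl member start from the same diazomethane: C4 is its carbon end, N9 the middle nitrogen, N6 the outer nitrogen. The other molecule on the left-hand side is a terminal alkyne, with C3 carrying the hydrogen and C7 carrying the group. On the right-hand side of each reaction stands one molecule, a ring of five atoms: C7, C3, N6, N9 and C4. The ring has two new bonds, C4-C7 and N6-C3. No bond is lost outright. C4-N9 drops to a single bond, and the C7-C3 triple bond becomes a double bond. The formal charges on N9 and N6 are gone. The one group changed stands on C7. The trimethylsilyl member has a trimethylsilyl group there, bound through silicon; the isopropyl member has an isopropyl group, bound through carbon. On both sides of each reaction, the group sits directly on C7, an atom whose bonds change.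

Lower means further towards the negative; at 1.0 kcal/mol or less apart, two reaction energies are too close to call; only the level changes; the reaction energies stay electronic and in the gas phase; one definition serves both members: right-hand side less left-hand side, taken between the separate, relaxed molecules of the two sides; at neither level is a structure relaxed again: reactants and products stand as optimised at B3LYP-D3(BJ)/def2-SVP.

At B3LYP/def2-SVP, -43.9 kcal/mol is computed as the reaction energy of the trimethylsilyl member, -48.7 kcal/mol as that of the isopropyl member, so that the isopropyl member lies 4.8 kcal/mol lower.

The trimethylsilyl member has a reaction energy of -49.8 kcal/mol at B3LYP-D3(BJ)/def2-SVP, the isopropyl member one of -54.2 kcal/mol; the two differ by 4.4 kcal/mol, with the isopropyl member the lower.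

Subtracting the trimethylsilyl member's reaction energy from the isopropyl member's gives the energy of a formal exchange: the isopropyl member's reaction forwards, the trimethylsilyl member's backwards.

The step from B3LYP/def2-SVP to B3LYP-D3(BJ)/def2-SVP changes the reaction energy of the trimethylsilyl member by -5.9 kcal/mol and that of the isopropyl member by -5.5 kcal/mol; that takes the difference from -4.8 kcal/mol to -4.4 kcal/mol: a change of 0.4 kcal/mol.

Within the class (329 counted pairs from 315 reactions), 0.7 kcal/mol is the median size of a difference's change, 6.8 kcal/mol that of a reaction energy's shift; in eight pairs out of ten the change is 1.7 kcal/mol or less; for the 241 pairs that can be ranked at B3LYP/def2-SVP, the ranking at B3LYP-D3(BJ)/def2-SVP is the same in 218, reversed in 5 and too close to call in 18; this pair was itself counted.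

On a further pair from this class, the difference at B3LYP/def2-SVP serves as the estimate at B3LYP-D3(BJ)/def2-SVP, to within 1.7 kcal/mol eight times out of ten; of the 241 ranked pairs the ranking survives in 218; one reaction energy alone shifts by 6.8 kcal/mol in the median, at least double the 0.7 kcal/mol of a difference; agreement between the two settings is counted; the accuracy of either level is a separate matter.

For this pair the rule is off by 0.4 kcal/mol, a miss within the 1.7 kcal/mol that covers eight pairs in ten; the isopropyl member stays the lower member, at B3LYP/def2-SVP and at B3LYP-D3(BJ)/def2-SVP.

How often such an estimate holds was counted on some computed cases of the class; for further cases it may hold less often.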